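The reaction as drawn is `Fc1cc(F)cc(/[N:8]=[CH:2]/[CH:7]=[CH:3]\[CH3:1])c1>>Fc1cc(F)cc([NH:8]/[CH:2]=[CH:7]\[CH:3]=[CH2:1])c1`. On the left, N8 carries an aryl ring with two fluorine atoms, each meta to N8, and N8 is joined by a double bond to C2, which bears one hydrogen. The chain runs on through C7 and C3 to C1, a methyl carbon that holds H1. On the right, the former H1 stands on N8 and C1 is a methylene end. Along the chain the atoms read C1, C3, C7, C2, N8, with H1 passing between the two terminal atoms.

As drawn, from left to right, this step is a [1,5] sigmatropic shift of hydrogen from a methyl group, cis to the imine carbon and facing the lone pair of nitrogen, to the nitrogen of a 1-azadiene, giving a dienamine.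

The bond H1-N8 forms and H1-C1 breaks. C2-N8 and C3-C7 each drop to a single bond, while C7-C2 and C1-C3 each rise to a double bond.

The forecaster reasoned that the chain could fold into the needed ring with no prior isomerisation of a double bond. It reasoned that the shift would still demand distortion, with the methyl carbon-hydrogen bond stretching as the chain ends bent toward each other. The forecaster expected nitrogen as the receiving end to lower the cost against an all-carbon chain. It expected the difluorophenyl group to make nitrogen a slightly poorer acceptor and to push the barrier back up a little. For the overall balance, the forecaster reasoned that an imine would normally lie below its enamine tautomer. It expected conjugation of the nitrogen lone pair with the diene and the aryl ring to recover part of that loss. It thought the reactant would keep the conjugation of the azadiene with the ring. The forecaster judged the step to be uphill.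

Numbers can now be put on the step. Unless something else is named, an energy here is an electronic energy at ωB97M-V/def2-TZVP on geometries from B3LYP-D3(BJ)/def2-SVP in the gas phase and a barrier is counted from the reactant at its lowest located minimum.

For the climb from the imine to the saddle point, the calculation arrives at a 30.6 kcal/mol barrier at ωB97M-V/def2-TZVP//B3LYP-D3(BJ)/def2-SVP in the gas phase, in electronic energy, above the reactant at its lowest located minimum. On the height of that saddle point, the blind forecast of 32.0 kcal/mol for the barrier in electronic energy above the reactant at its lowest located minimum at ωB97M-V/def2-TZVP//B3LYP-D3(BJ)/def2-SVP in the gas phase came out 1.4 kcal/mol too high, which counts as a hit.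

The count can also start elsewhere. Taking the minimum that the path itself reaches as its zero, the calculation has a 29.0 kcal/mol barrier at ωB97M-V/def2-TZVP//B3LYP-D3(BJ)/def2-SVP in the gas phase, in electronic energy, above the minimum at the reactant end of the path.

The structures can also be kept while the method changes. One set of structures, the saddle point and the minima on both sides as optimised at B3LYP-D3(BJ)/def2-SVP, gives a barrier in electronic energy above the reactant at its lowest located minimum in the gas phase of 26.1 kcal/mol at B3LYP-D3(BJ)/def2-SVP, 28.8 kcal/mol at B3LYP-D3(BJ)/def2-TZVP, 31.5 kcal/mol at M06-2X/6-31G(d), 29.9 kcal/mol at ωB97X-D/6-311+G(d,p) and 30.6 kcal/mol at ωB97M-V/def2-TZVP. Taking the geometry's own level as the reference, in electronic energy in the gas phase, the change from B3LYP-D3(BJ)/def2-SVP to B3LYP-D3(BJ)/def2-TZVP//B3LYP-D3(BJ)/def2-SVP raises the barrier, counted from the reactant at its lowest located minimum, by 2.7 kcal/mol. Likewise, in electronic energy in the gas phase, the change from B3LYP-D3(BJ)/def2-SVP to M06-2X/6-31G(d)//B3LYP-D3(BJ)/def2-SVP raises the barrier, counted from the reactant at its lowest located minimum, by 5.4 kcal/mol. In the same way, in electronic energy in the gas phase, the change from B3LYP-D3(BJ)/def2-SVP to ωB97X-D/6-311+G(d,p)//B3LYP-D3(BJ)/def2-SVP raises the barrier, counted from the reactant at its lowest located minimum, by 3.8 kcal/mol.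

The step leads to the dienamine `C=C/C=C\Nc1cc(F)cc(F)c1`. The path ends with a 1.2 kcal/mol reaction energy at ωB97M-V/def2-TZVP//B3LYP-D3(BJ)/def2-SVP in the gas phase, in electronic energy, between the minima at the two ends of the path. The geometry's own level has a -0.3 kcal/mol reaction energy at B3LYP-D3(BJ)/def2-SVP in the gas phase, in electronic energy, between the minima at the two ends of the path. The two separate species have a 2.1 kcal/mol reaction energy at ωB97M-V/def2-TZVP//B3LYP-D3(BJ)/def2-SVP in the gas phase, in electronic energy, between the reactant and the product, each at its lowest located minimum. The blind forecast of 3.0 kcal/mol for the reaction energy in electronic energy between the reactant and the product, each at its lowest located minimum at ωB97M-V/def2-TZVP//B3LYP-D3(BJ)/def2-SVP in the gas phase came out 0.9 kcal/mol too high, which counts as a hit.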